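`CC(=O)O/[CH:2]=[CH:6]/[CH2:7][O:3][CH:5]=[CH2:1]`

C1-C2 forms and O3-C7 breaks in this step: one carbon-carbon bond is made and one carbon-oxygen bond is lost, as the labelled reaction `CC(=O)O/[CH:2]=[CH:6]/[CH2:7][O:3][CH:5]=[CH2:1]>>CC(=O)O[C@H:2]([CH2:1][CH:5]=[O:3])[CH:6]=[CH2:7]` has it. The reactant, `CC(=O)O/[CH:2]=[CH:6]/[CH2:7][O:3][CH:5]=[CH2:1]`, is an open chain with no ring as drawn. Read from the acetoxy end, the ester oxygen is attached to C2, C2 is double-bonded to C6, C6 is attached to the methylene carbon C7, C7 to the ether oxygen O3, and O3 to C5, which is double-bonded to the terminal methylene carbon C1. The acetoxy group and C7 stand on opposite sides of the double bond between C2 and C6. C2 and C6 carry one hydrogen each, and so does C5. The acetoxy group on C2 is the one substituent on the reacting chain; C1, C6, C7 and C5 otherwise bear hydrogen alone. At the transition state the reacting atoms C1, C2, C6, C7, O3 and C5 make a ring of six atoms, with a boat shape. Within that ring, C5-O3 rises to a double bond and C7-C6 rises to a double bond. C1-C5 drops to a single bond, and C6-C2 drops to a single bond. The product, `CC(=O)O[C@H:2]([CH2:1][CH:5]=[O:3])[CH:6]=[CH2:7]`, is again an open chain, now an aldehyde with a terminal alkene. C5 is the aldehyde carbon, with O3 as its carbonyl oxygen. C1 is the methylene group between C5 and C2. C6 and C7 make up a vinyl group on C2, with C7 as its methylene end. The acetoxy group remains on C2, and none of its own bonds changes. C2 now bears hydrogen, the acetoxy group, the vinyl group and the chain to the aldehyde, and the product is drawn with one configuration at that carbon.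

For this reaction's class there is a card, counted over 54 reactions that we computed ourselves; as drawn, each is a Claisen-type [3,3]-sigmatropic rearrangement of an allyl vinyl or allyl aryl ether, sulfide or amine, and each has a path that joins its two ends; all of them are computed here along the path that passes through a boat-shaped saddle point, start from a 6-substituted allyl vinyl ether, and vary in the (E) group on the end carbon of the allyl part. At ωB97M-V/def2-TZVP//B3LYP-D3(BJ)/def2-SVP in the gas phase, all energies are electronic; a barrier counts from the minimum at the reactant end of the path. The card's median barrier is 37.1 kcal/mol, and eight of ten of its barriers lie between 35.6 kcal/mol and 38.0 kcal/mol. With each member left out in turn, the median of the others misses its barrier by 0.7 kcal/mol on the mean and comes within two kcal/mol for 93% of them. The card's estimate for this reaction, made without it, comes to 37.1 kcal/mol. Computed for this reaction itself, the barrier is 35.7 kcal/mol. Among the card's barriers this one lies at the lower edge of the span that holds eight of ten. The estimate came out 1.4 kcal/mol too high, a miss larger than the card's mean error of 0.7 kcal/mol. At the saddle point, for C1-C2 eight of ten of the card's reactions have 2.40 Å to 2.48 Å, the card estimates 2.45 Å, and the calculation gives 2.42 Å; for O3-C7 eight of ten of the card's reactions have 1.98 Å to 2.08 Å, the card estimates 2.03 Å, and the calculation gives 2.03 Å. The saddle point is central, judged by how far the bond changes have come.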